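Two dienes meet the same partner, acrolein `[CH2:4]=[CH:7]C=O`: the ethyl member starts from the diene `[CH2:9]=[CH:3][C:1](=[CH2:2])CC`, the methylsulfonyl member from the diene `[CH2:9]=[CH:3][C:1](=[CH2:2])S(C)(=O)=O`. The varied group stands on C1, an inner diene carbon bonded to the terminal carbon C2 and to C3. C3 carries the other terminal carbon, C9. Acrolein brings its methylene end C4 and C7, the carbon that bears the aldehyde group. C9-C4 and C2-C7 form and close a ring of six atoms. C3-C1 rises to a double bond, while C1-C2, C9-C3 and C4-C7 drop to single bonds. The group therefore sits on an atom that forms no new bond, right next to C2, which does.

The forecaster judged both reactions to be the same normal-demand cycloaddition. The forecaster reasoned that a filled diene pi system pushed up in energy would lower the barrier. The ethyl group was expected to push that system up. The methylsulfonyl group was expected to pull electron density out of the diene and to widen the energy gap to the empty pi orbital of acrolein. The forecaster concluded that the ethyl member would have the lower barrier, and that a definite gap would separate the two members.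

The level is ωB97M-V/def2-TZVP//B3LYP-D3(BJ)/def2-SVP in the gas phase and the energies are given in electronic energy, unless something else is named; a barrier is counted from the separated molecules. Each member's transition state is the exo one; the endo paths are not compared here. On the ordering of the two barriers, the blind forecast that the ethyl member would have the lower barrier does not hold: the barrier in electronic energy above the separated molecules at ωB97M-V/def2-TZVP//B3LYP-D3(BJ)/def2-SVP in the gas phase for the methylsulfonyl member, 14.3 kcal/mol, is lower than that for the ethyl member, 17.8 kcal/mol. The blind forecast of 2.5 kcal/mol for the gap by which the ethyl member would lie below the other, both barriers taken in electronic energy above the separated molecules at ωB97M-V/def2-TZVP//B3LYP-D3(BJ)/def2-SVP in the gas phase, came out 6.0 kcal/mol too large. Between the two members of the pair, the barrier in electronic energy above the separated molecules at ωB97M-V/def2-TZVP//B3LYP-D3(BJ)/def2-SVP in the gas phase of the ethyl member lies 3.5 kcal/mol above that of the methylsulfonyl member.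

The transition states come next. By bond order is meant the Wiberg bond order in the IAO basis, by charge the IAO charge, at B3LYP-D3(BJ)/def2-SVP. The group stands next to C2. The forming bond to ask about is then C2-C7, and with it the charges on the carbons that take up new bonds. The two members are about the same in the share of its change in bond order that C2-C7 has made, the charge on C9, the charge on C2, the charge on C4 and the charge on C7, all at the transition state. The remaining forming bond lies at the far end of the diene from the group. The share of its change in bond order that C9-C4 has made at the transition state of the ethyl member, 45%, is larger than that at the transition state of the methylsulfonyl member, 38%. Taking the two forming bonds of one member, at the transition state of the ethyl member, C9-C4 is further along than C2-C7. As for the position on the path, the transition state is early in both members.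

At the product end of the step, the reaction energy in electronic energy between the separate, relaxed molecules of the two sides at ωB97M-V/def2-TZVP//B3LYP-D3(BJ)/def2-SVP in the gas phase for the methylsulfonyl member, -50.5 kcal/mol, is lower than that for the ethyl member, -46.0 kcal/mol. Last comes a second pair of barriers: the barrier in electronic energy above the separated molecules at B3LYP-D3(BJ)/def2-SVP in the gas phase for the methylsulfonyl member, 7.7 kcal/mol, is lower than that for the ethyl member, 10.3 kcal/mol.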